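In `C[C@H:6]1[CH:2]=[C:7](Cl)[CH2:1][O:5][C:4]1=O>>C/[CH:6]=[CH:2]\[C:7](Cl)=[CH2:1].O=[C:4]=[O:5]`, a methyl group sits on C6, a chlorine atom sits on C7, and a carbonyl oxygen outside the ring sits on C4. The reactant is a cyclic ester, a six-membered ring of five carbons and one oxygen. Going round it, C6 is bonded to the carbonyl carbon C4 and to C2, C2 carries a double bond to C7, C7 is joined to the methylene carbon C1, C1 is bonded to the ring oxygen O5, and O5 closes the ring at C4. C6 also carries one hydrogen and is the stereocentre of the reactant as drawn. The products show what has to change. Two bonds break: C6-C4 and C1-O5. These cuts free C4 with its two oxygens, and O5-C4 rises to a double bond, so that unit is carbon dioxide. The remaining carbon chain is a diene. In that chain C6-C2 rises to a double bond, C7-C1 rises to a double bond, and C2-C7 drops to a single bond. All six ring bonds appear in this account, and no bond outside the ring changes. The methyl group stays on C6 at one end of the diene, and the chlorine atom stays on the inner carbon C7, next to the methylene end at C1. As drawn, the methyl group and C7 stand cis across the C6-C2 double bond of the product, and the stereocentre at C6 is gone.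

No structure was relaxed in a solvent: each number there rests on single points at the gas-phase geometries and is set against the gas phase; energies are electronic, at B3LYP-D3(BJ)/def2-SVP, the barrier counted from the minimum at the reactant end of the path; 0.5 kcal/mol or less counts as about the same. The calculation assigns this ring opening a barrier of 47.2 kcal/mol in the gas phase. In the conductor-like model acetonitrile lowers the barrier by 2.1 kcal/mol and toluene lowers it by 1.1 kcal/mol. In SMD acetonitrile lowers the barrier by 1.8 kcal/mol and toluene lowers it by 0.7 kcal/mol. For each solvent the two continuum models, the conductor-like one and SMD, give barriers within 0.5 kcal/mol of each other. By charge is meant the IAO charge. The labelled atoms are the ring atoms of the reactant, with C1 the methylene carbon, C2 the ring carbon bearing hydrogen at the double bond, C4 the carbonyl carbon, C6 the carbon bearing the methyl group, C7 the carbon bearing chlorine and O5 the ring oxygen; at them C6-C4 and C1-O5 break, C6-C2, C7-C1 and O5-C4 each rise to a double bond, and C2-C7 drops to a single bond. At the transition state the labelled atoms bear about as much charge, signs aside, as at the reactant end of the path. Take 100 steps computed alike whose labelled atoms bear about as much charge, signs aside, at the transition state: acetonitrile in the conductor-like model lowers the barrier in 51 of them, leaves it about the same in 33 and raises it in 16; this step is among the 51 with the lower barrier; in SMD acetonitrile lowers this step's barrier.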